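We open at the whiteboard with the frontier orbitals of the two molecules in front of us: partner A is `[CH:6]#[C:2][CH2:8][B:3]1OCCO1`, which bears C2, B3, C6 and C8, and partner B is `COC([CH:7]=[O:5])OC`, which bears O5 and C7. On the left of the board we write the HOMO of partner A at -6.9 eV at B3LYP-D3(BJ)/def2-SVP and the LUMO of partner A at 1.0 eV at B3LYP-D3(BJ)/def2-SVP. On the right we write the HOMO of partner B at -6.7 eV at B3LYP-D3(BJ)/def2-SVP and the LUMO of partner B at -1.3 eV at B3LYP-D3(BJ)/def2-SVP. That gives us two pairings of a filled level with an empty one. Which pairing has the narrower gap? Here the gap from the HOMO of partner A to the LUMO of partner B at B3LYP-D3(BJ)/def2-SVP, 5.7 eV, is smaller than the gap from the HOMO of partner B to the LUMO of partner A at B3LYP-D3(BJ)/def2-SVP, 7.7 eV.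

Now let us draw the step itself: `C1CO[B:3]([CH2:8][C:2]#[CH:6])O1.COC(OC)[CH:7]=[O:5]>>COC(OC)[C@H:7]([CH:6]=[C:2]=[CH2:8])[O:5][B:3]1OCCO1`.

The step drawn here, read from left to right, is a propargylboration of an aldehyde, in which the far end of the triple bond takes the carbonyl carbon over a ring of six.

What has to change? Two bonds form and one breaks. C6-C7 forms between the terminal carbon of the triple bond and the carbonyl carbon. B3-O5 forms between boron and the carbonyl oxygen. C8-B3 breaks, and boron leaves the methylene carbon. Along the way C2-C6 drops from a triple to a double bond, C2-C8 rises to a double bond, and O5-C7 drops to a single bond. Boron sits in a five-membered ring with two oxygens, and it keeps that ring throughout. C7 carries a hydrogen and a neighbouring carbon with two methoxy groups.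

That leaves us several open questions. Does anything stand between the two ends of the path? Do the three bonds change at one pace? Which way does charge flow, what does the distortion cost, and how high is the climb?

Take the shape of the path. The path runs in one stage. At the transition state the reacting atoms form a ring of six. The optimised saddle point has lengths of 2.24 Å for C6-C7 and 1.56 Å for B3-O5 and 1.72 Å for C8-B3 at the transition state. Where do those bonds finish, and where did the breaking one start? The product end has C6-C7 measuring 1.52 Å at the product end of the path and B3-O5 measuring 1.35 Å, and the other end of the path has C8-B3 measuring 1.58 Å at the reactant end of the path.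

How far has each bond come? We need a scale for that: the charges are IAO charges and the bond orders are of Wiberg's kind, in the IAO basis, at B3LYP-D3(BJ)/def2-SVP. On this scale, C6-C7 has covered 27% of the way to its product bond order at the transition state, B3-O5 has covered 59% of the way to its product bond order and C8-B3 has covered 25% of the way to its product bond order. At the transition state, B3-O5 is further along than C6-C7, and at the transition state, B3-O5 is further along than C8-B3. As for the sequence, along the path B3-O5 changes before C8-B3. Where does the saddle point lie between the two ends? The three forming and breaking bonds have made 37% of their change in bond order on average at the transition state, and this is an early transition state.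

And the charge? Partner B has given up 0.12 e of charge at the transition state, and partner A has taken up 0.12 e of charge at the transition state.

Now we turn to energies. For these, the setting, unless another is named: electronic energy, ωB97M-V/def2-TZVP//B3LYP-D3(BJ)/def2-SVP, the gas phase, with a barrier measured from the complex of the two partners. What does it cost to bend each partner into shape? In the calculation, the electronic distortion energy of partner A at B3LYP-D3(BJ)/def2-SVP in the gas phase, 34.6 kcal/mol, is larger than that of partner B, 11.4 kcal/mol. Across the forming ring the two bent partners then feel an electronic interaction energy of -46.3 kcal/mol between the two distorted partners at the transition state at B3LYP-D3(BJ)/def2-SVP in the gas phase.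

How high is the climb? The calculation gives a barrier that comes to 10.2 kcal/mol above the complex of the two partners, in electronic energy at ωB97M-V/def2-TZVP//B3LYP-D3(BJ)/def2-SVP in the gas phase. And where does the step end? The path closes with a -40.6 kcal/mol reaction energy between the minima at the two ends of the path, in electronic energy at ωB97M-V/def2-TZVP//B3LYP-D3(BJ)/def2-SVP in the gas phase.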